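`C[C:8](=O)[N:2](C)/[C:9](C)=[N:5]/c1cccc(C#N)c1`

C8-N5 forms and C8-N2 breaks, and both changes can be read straight off the drawing: `C[C:8](=O)[N:2](C)/[C:9](C)=[N:5]/c1cccc(C#N)c1>>C[C:8](=O)[N:5](c1cccc(C#N)c1)/[C:9](C)=[N:2]/C`. As drawn, from left to right, this step is a 1,3-shift of an acyl group between the two nitrogens of an amidine.

The starting molecule is a neutral amidine, and it pays to go round it atom by atom. Its central carbon, C9, carries a methyl group and stands between the two nitrogens, with a single bond to N2 and a double bond to N5. N2 has three single bonds: one to C9, one to a methyl group and one to C8. C8 is the carbonyl carbon of an acetyl group, so it holds a double bond to oxygen and a methyl group besides its bond to N2. N5 has two neighbours: C9, through the double bond, and a benzene ring. That ring has six carbons and carries a cyano group meta to the carbon attached to N5.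

Reading across the arrow, four bonds change, all of them among C8, N2, C9 and N5. Beside the two already named, N2-C9 rises to a double bond and C9-N5 drops to a single bond. In the product the acetyl group sits on N5, which now has three single bonds, to C8, C9 and the benzene ring. N2 now bears its methyl group and the double bond to C9, so the product is again an amidine, and an isomer of the starting molecule. The three methyl groups, the carbonyl oxygen, the benzene ring and the cyano group keep all their bonds, and no hydrogen changes its atom.

In this class one molecule passes through the saddle point; level, geometries and harmonic frequencies: B3LYP-D3(BJ)/def2-SVP; an ideal gas, 298.15 K, 1 atm; barriers count from the reactant at its lowest located minimum. From electronic to Gibbs free energy a barrier adds three changes: zero-point energy, thermal enthalpy, and entropy times minus the temperature. In electronic energy 30.3 kcal/mol, in free energy 29.2 kcal/mol: this reaction's correction comes to -1.1 kcal/mol. Over 59 counted reactions of the class: a median of -1.3 kcal/mol, -2.1 kcal/mol to -0.5 kcal/mol for four in five; here it lies inside that range. Taking 1.3 kcal/mol off the electronic barrier of each of these reactions gave the one in free energy to within 0.8 kcal/mol in at least four cases in five: the margin to keep. Here: 30.3 kcal/mol less 1.3 kcal/mol leaves 29.0 kcal/mol, against 29.2 kcal/mol computed: 0.2 kcal/mol apart, inside the margin.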